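`CC[N:6]1C[C@H:9]1C`

Two bonds change here: N6-H9 forms and C9-H9 breaks. Which other reactions change the same two bonds, and what do their numbers tell me before I look at this one?

I start with the drawings. The reactant is `CC[N:6]1C[C@H:9]1C`. I see a ring of three atoms as drawn, made of N6, C9 and one methylene carbon. N6 carries an ethyl group. C9 carries a methyl group and H9. The product is `CC[NH+:6]1C[C-:9]1C`. The ring is still there. The former H9 now sits on N6, which is drawn with a positive charge. C9 is drawn with a negative charge. N6 and C9 are direct neighbours in the ring. So the hydrogen moves from one atom to the atom next to it. At the transition state the reacting atoms N6, H9 and C9 form a ring of three atoms.

Now I need relatives of this step. What makes them one class, and how many are counted?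

The class is defined by the bonds that form and break (N6-H9 forms, and C9-H9 breaks), by one reactant molecule and by the data set of Grambow, Pattanaik and Green, computed anew at B3LYP-D3(BJ)/def2-SVP; nothing else is shared by rule. The numbers of the class are counted over 52 of the reactions of this class from the data set of Grambow, Pattanaik and Green that we have computed anew, drawn by lot, each with a path of our own that joins its two ends.

I take the lengths first. How stretched is the breaking bond among these relatives? The card shows a median C9-H9 length of 1.39 Å at the transition states of the class, next to a 10th-percentile C9-H9 length of 1.35 Å. That is the spread I can see on one side.

What does the card say for my case? For the breaking bond, the class card's estimate of 1.39 Å for C9-H9 at the transition state, made without this reaction, came out 0.03 Å too long. For the forming bond, the class card's estimate of 1.18 Å for N6-H9 at the transition state, made without this reaction, came out 0.03 Å too short. The optimised saddle point itself has lengths of 1.21 Å for N6-H9 and 1.36 Å for C9-H9 at the transition state. As for where it lies on the path, the saddle point is central.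

The geometry is done. I move on to the energies. I fix the convention once: what follows is electronic energy at ωB97M-V/def2-TZVP on geometries from B3LYP-D3(BJ)/def2-SVP in the gas phase wherever nothing else is named, with each barrier counted from the minimum at the reactant end of the path.

How high do these relatives sit? My anchor is a median barrier of the class of 69.9 kcal/mol in electronic energy above the minimum at the reactant end of the path. Toward the bottom end stands a 10th-percentile barrier of the class of 63.2 kcal/mol. How costly is the product side for them? The count gives a median reaction energy of the class of 50.1 kcal/mol in electronic energy.

Next question: how does the card do on my reaction? In the comparison, the class card's estimate of 69.8 kcal/mol for the barrier in electronic energy above the minimum at the reactant end of the path at ωB97M-V/def2-TZVP//B3LYP-D3(BJ)/def2-SVP in the gas phase, made without this reaction, came out 5.5 kcal/mol too low.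

How good is such a card on its own members? Its test yields a mean absolute error of 6.9 kcal/mol for the card's own estimate of the barrier in electronic energy (the median of the other members), each member left out in turn. In the same test, for 13% of the members the left-out estimate lies within two kcal/mol of the calculated barrier.

Last, the case itself. How high is its own climb, and where does the path end? For the hydrogen shift from C9 to N6 the calculation finds a barrier of 75.3 kcal/mol in electronic energy above the minimum at the reactant end of the path at ωB97M-V/def2-TZVP//B3LYP-D3(BJ)/def2-SVP in the gas phase. The charged product end comes with a reaction energy of 49.8 kcal/mol in electronic energy between the minima at the two ends of the path at ωB97M-V/def2-TZVP//B3LYP-D3(BJ)/def2-SVP in the gas phase.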